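The bonds made and broken here are read by their atom labels from the reaction as drawn: `C[C:3]1=[CH:8][CH2:11][CH:7]=[C:4](c2cccc(F)c2)[CH2:9]1>>C[c:3]1[cH:8][cH:11][cH:7][c:4](-c2cccc(F)c2)[cH:9]1.[H][H]`. The step drawn here, read from left to right, is a loss of dihydrogen from a cyclohexa-1,4-diene to an arene. H11-H9 forms, and H11-C11 and C9-H9 break. The new bond H11-H9 is the whole of the second product, dihydrogen, a molecule of two hydrogen atoms. H11 leaves C11 and H9 leaves C9. The reactant is a carbocycle of six ring atoms with two double bonds. C11 and C9 are its two methylene carbons, and each carries one further hydrogen beside the one it gives up. C11 lies between C8 and C7, which bear one hydrogen each. C9 lies between C3 and C4. C3 bears a methyl group. C4 bears a fluorophenyl group, whose fluorine stands meta to the bond to C4. The double bonds of the reactant are C8-C3 and C4-C7. The other product is a benzene ring in which C11 and C9 are each bonded to one hydrogen and all six ring bonds are drawn alike; a single bond joins this ring to the fluorophenyl ring.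

A reaction energy is the difference between the separate, relaxed molecules of the two sides; the comparison is of electronic energies in the gas phase; the geometries come from B3LYP-D3(BJ)/def2-SVP and stay the same at both levels. At B3LYP-D3(BJ)/def2-SVP this step's reaction energy is -0.3 kcal/mol; at B3LYP-D3(BJ)/def2-TZVP it is -2.4 kcal/mol; the shift is -2.1 kcal/mol. Among the 117 steps counted for this class, the median shift is -1.9 kcal/mol, with eight of ten between -2.1 kcal/mol and -1.6 kcal/mol; this step is among those counted and lies at the lower end of that span. For a further step in this class, take 1.9 kcal/mol off the value at B3LYP-D3(BJ)/def2-SVP, and the result estimates its reaction energy at B3LYP-D3(BJ)/def2-TZVP, usually to within 0.3 kcal/mol, as far as that span reaches from the median; such a margin covers the move from one level to the other and says nothing of the error left at the second. This step by the rule: -0.3 kcal/mol less 1.9 kcal/mol comes to -2.2 kcal/mol, against -2.4 kcal/mol at B3LYP-D3(BJ)/def2-TZVP, 0.2 kcal/mol away, inside the margin.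

How often such an estimate holds was counted on some computed cases of the class; for further cases it may hold less often.

B3LYP-D3(BJ)/def2-TZVP puts this step's reaction energy too low: on the same geometries ωB97M-V/def2-TZVP gives +2.0 kcal/mol. In electronic energy the step is therefore uphill, not downhill.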